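Let us start with what the forecaster could see and what it could not. It had the two structures, `O=[N+]([O-])/[CH:6]=[CH:9]/[CH2:2][O:1][CH:4]=[CH2:5]` and `O=[N+]([O-])[C@H:6]([CH2:5][CH:4]=[O:1])[CH:9]=[CH2:2]`, the list of bonds that change, and the word that the six reacting atoms close up into a boat. It had no energy, no length and no bond order from any calculation.

We can read the connectivity off the board ourselves. O1 links the vinyl piece, C4 and C5, to the methylene carbon C2. C2 is joined to C9, and C9 to C6, which carries the nitro group. C5-C6 forms and O1-C2 breaks. Around them, C4-O1 rises to a double bond, C2-C9 rises to a double bond, C5-C4 drops to a single bond and C9-C6 drops to a single bond. The product is an aldehyde with a vinyl group and the nitro group on the same carbon, C6.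

Now the forecast. The forecaster pictured one cyclic passage in which the two bond changes would go on side by side. It reasoned that a boat should cost extra over a chair, since the two three-atom fragments would eclipse each other and the overlap between the termini would be poorer. The forecaster thought the nitro group would give up its conjugation with the neighbouring double bond as C6 becomes tetrahedral, so that it would offer no help to the transition state and might add a small cost. It also expected the group to pull electron density out of the allyl piece, so that the bond-forming end would be reluctant. From this the forecaster inferred that the new carbon-carbon contact should sit on the long side of the usual range, while the breaking carbon-oxygen bond was expected to stay at its usual stretch. Tying up the flexible chain was expected to add something in free energy. With breaking and making both thought to be midway, the forecaster judged that the transition state would be central.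

We turn to the geometry, and we take the new bond at the start. The optimised saddle point has C5-C6 measuring 2.38 Å at the transition state, on the way to C5-C6 measuring 1.53 Å at the product end of the path. On that distance, the blind forecast of 2.28 Å for C5-C6 at the transition state is 0.10 Å shorter than the calculated value and counts as a hit. The ether bond sets out with O1-C2 measuring 1.41 Å at the reactant end of the path, and the saddle point shows O1-C2 measuring 1.96 Å at the transition state. The forecast of 1.96 Å for O1-C2 is exactly the calculated value and counts as a hit.

How far have the two bonds come? A word on terms: by bond order is meant the Wiberg bond order in the IAO basis, by charge the IAO charge, at B3LYP-D3(BJ)/def2-SVP. In the calculation, O1-C2 stands at 58% of its change in bond order at the transition state, whereas C5-C6 stands at 29% of its change in bond order. The forecaster had thought both would be midway, but by this measure the making falls short of that and lags behind the breaking. We also note that on average the two forming and breaking bonds stand at 43% of their change in bond order. As to where on the path this structure lies, the blind forecast that the transition state would be central holds: this is a central transition state.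

That leaves the height of the pass. For the convention, energies are given in free energy (harmonic, 1 atm) at ωB97M-V/def2-TZVP//B3LYP-D3(BJ)/def2-SVP in the gas phase, unless something else is named, and a barrier is counted from the reactant at its lowest located minimum. The product side comes with a -17.4 kcal/mol reaction energy in free energy (harmonic, 1 atm) between the separate, relaxed molecules of the two sides at ωB97M-V/def2-TZVP//B3LYP-D3(BJ)/def2-SVP in the gas phase. For the boat passage the calculation finds a barrier in free energy (harmonic, 1 atm) above the reactant at its lowest located minimum at ωB97M-V/def2-TZVP//B3LYP-D3(BJ)/def2-SVP in the gas phase that comes to 39.6 kcal/mol. Set against this number, the blind forecast of 34.0 kcal/mol for the barrier in free energy (harmonic, 1 atm) above the reactant at its lowest located minimum at ωB97M-V/def2-TZVP//B3LYP-D3(BJ)/def2-SVP in the gas phase lies 5.6 kcal/mol under the calculated value.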